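The question is what changes, atom by atom and bond by bond, in the step `COC(=O)[C:8]1=[CH:5][C:1](=O)[C:7]1(C)C>>COC(=O)[C:8]([CH:5]=[C:1]=O)=[C:7](C)C`, and how its barrier stands among those of its class. As drawn on the left, C8 carries a methyl ester group, C7 carries two methyl groups, C5 carries one hydrogen, and C1 carries the carbonyl oxygen. The step drawn here, read from left to right, is an electrocyclic ring opening of a cyclobutenone to a vinylketene. The reactant is a ring of four carbon atoms, with one carbon-carbon double bond and one ketone carbonyl group. Its ring runs C1, C5, C8, C7 and back to C1. C1 therefore has C5 and C7 as its ring neighbours, and C8 has C5 and C7 as its own. C5 and C8 share the ring double bond, C1 is the carbonyl carbon, and C7 is the quaternary ring carbon, bonded to C1, to C8 and to its two methyl groups. The ester group stands on the alkene carbon C8, and its own carbonyl carbon lies outside the ring. One bond breaks: C1-C7, the ring bond between the carbonyl carbon and the carbon with the two methyl groups. C1-C5 rises to a double bond. C8-C7 rises to a double bond. C5-C8 drops to a single bond. Every bond of the ring takes part in the step. The bonds of the ester group, of the two methyl groups and of the hydrogen on C5 stand outside these changes as drawn. The product `COC(=O)[C:8]([CH:5]=[C:1]=O)=[C:7](C)C` is an open chain: C1 now ends it as the ketene carbon, double-bonded to C5 and to its oxygen, and C7 bears its two methyl groups on the new double bond to C8. On geometries from B3LYP-D3(BJ)/def2-SVP throughout: electronic energies in the gas phase, with barriers from the reactant at its lowest located minimum. This step's barrier is 30.1 kcal/mol at M06-2X/def2-TZVP and 31.3 kcal/mol at ωB97M-V/def2-TZVP: it moves by +1.2 kcal/mol. In its class, 578 steps computed alike, the same change comes to +0.8 kcal/mol in the median and to between +0.4 kcal/mol and +1.2 kcal/mol in eight of ten: this step lies at the upper edge of that span. In eight of ten or more of these steps the class's median, added to the barrier at M06-2X/def2-TZVP, gave the barrier at ωB97M-V/def2-TZVP to within 0.4 kcal/mol: on a next step of the class computed alike allow for that much. This step's own sum, 30.9 kcal/mol, misses its barrier at ωB97M-V/def2-TZVP by 0.4 kcal/mol: within the allowance.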